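The bonds to be made and broken can be read straight off the reaction as drawn, `O=[C:6]=[CH:5]Br.CC(C(C)C)=[C:7]=[O:2]>>C/C(C(C)C)=[C:7]1\[C@H:5](Br)[C:6](=O)[O:2]1`. C5-C7 forms, and C6-O2 forms. C5-C6 drops to a single bond, and C7-O2 drops to a single bond. No atom leaves: every atom of both ketenes ends up in the product.

Take the two partners in turn. The bromoketene `O=[C:6]=[CH:5]Br` brings C5, which carries the bromine and one hydrogen, and C6, the middle carbon of the ketene, which has its own oxygen. The other ketene, `CC(=[C:7]=[O:2])C(C)C`, brings C7, again a middle carbon, and O2, its oxygen; the carbon on the other side of C7 carries a methyl and an isopropyl group. Each new bond joins an end atom of one ketene to the middle carbon of the other: C5 goes to C7, and O2 goes to C6. Each ketene spends one of its two double bonds on this and keeps the other.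

What comes out is `C/C(=[C:7]1/[O:2][C:6](=O)[C@H:5]1Br)C(C)C`, a four-membered lactone. Its ring runs from C5 to C6, from C6 to O2, from O2 to C7 and from C7 back to C5. C6 is now the carbonyl carbon of the lactone, and O2 is the ring oxygen. C5 is a stereocentre, with bromine, hydrogen, C6 and C7 around it, and the double bond on C7 stands outside the ring. How high is the barrier to this ring closure?

No structure was relaxed in a solvent: each number there rests on single points at the gas-phase geometries and is set against the gas phase; energies are electronic, at B3LYP-D3(BJ)/def2-SVP, the barrier counted from the complex of the two partners; 0.5 kcal/mol or less counts as about the same. For joining the two ketenes the calculation finds a barrier of 24.2 kcal/mol in the gas phase. The bromine stays on C5 from start to finish. With the conductor-like model, acetonitrile lowers the barrier by 0.7 kcal/mol; toluene lowers it by 0.4 kcal/mol: the second counts as about the same as in the gas phase. C6 keeps its double bond to its own oxygen. With SMD, acetonitrile lowers the barrier by 1.1 kcal/mol; toluene lowers it by 0.8 kcal/mol. C7 keeps its double bond to the carbon bearing the methyl and isopropyl groups. Which of the two continuum models is used, the conductor-like one or SMD, moves the barrier by no more than 0.5 kcal/mol for either solvent. Charges are IAO charges. As drawn, the labelled atoms are the three carbons C5, C6 and C7 and the oxygen O2; at them C5-C7 and C6-O2 form, and C5-C6 and C7-O2 each drop to a single bond. At the transition state the labelled atoms bear about as much charge, signs aside, as at the reactant end of the path. Take 100 steps computed alike whose labelled atoms bear about as much charge, signs aside, at the transition state: acetonitrile in the conductor-like model lowers the barrier in 51 of them, leaves it about the same in 33 and raises it in 16; this step is among the 51 with the lower barrier; in SMD acetonitrile lowers this step's barrier.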